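Here is the step on the board: `C1C[NH:3]C1.CCC(C)=[C:5]=[O:6]>>CC/C(C)=[C:5](/[NH+:3]1CCC1)[O-:6]`. The forecaster thought at once that N3 would attack C5, the middle carbon of the ketene. As drawn, from left to right, this step is a binding step of an addition of a nitrogen nucleophile to a heterocumulene (the nitrogen binds to the middle carbon and the zwitterion forms). Partner A is `C1C[NH:3]C1`, which bears N3, and partner B is `CCC(C)=[C:5]=[O:6]`, which bears C5 and O6. Read the drawing with me. Partner A is a four-membered ring with one nitrogen in it, and that nitrogen carries a hydrogen. In partner B, C5 is bonded to O6 and to a carbon bearing a methyl and an ethyl group. As drawn, N3-C5 is the new bond, C5-O6 drops to a single bond, N3 carries the positive charge and O6 the negative one.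

What would you say with only these structures in hand? The forecaster reasoned that O6 would pull charge toward itself and leave C5 strongly electrophilic. It reasoned that the methyl and ethyl groups would push electron density toward C5 and raise the barrier somewhat. The forecaster argued that the small ring would leave the nitrogen lone pair well exposed, and it expected the surrounding medium to ease the separation of charge. The forecaster judged that these effects should leave a real barrier above the separated molecules, with the addition still fast.

And the transition state? The forecaster reasoned that the product would stay charge-separated with no proton moved, and it concluded that the step should run only moderately downhill. It expected N3-C5 to be still long at the saddle point, with the ketene only beginning to bend and the charge only partly separated. The forecaster concluded that the transition state should be early.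

Turn now to the calculation, where energies are given in electronic energy at ωB97M-V/def2-TZVP//B3LYP-D3(BJ)/ma-def2-SVP (with p functions on hydrogen) in a conductor-like polarizable continuum model of tetrahydrofuran, unless something else is named, and a barrier is counted from the separated molecules; the geometries were optimised in that medium too. Begin with the frontier orbitals of the two partners, taking the pair you care about here: the calculation has the HOMO of partner A at -6.4 eV at B3LYP-D3(BJ)/ma-def2-SVP (with p functions on hydrogen) and the LUMO of partner B at -1.1 eV at B3LYP-D3(BJ)/ma-def2-SVP (with p functions on hydrogen). Which way round do the orbitals meet? The gap from the HOMO of partner B to the LUMO of partner A at B3LYP-D3(BJ)/ma-def2-SVP (with p functions on hydrogen), 6.4 eV, is larger than the gap from the HOMO of partner A to the LUMO of partner B at B3LYP-D3(BJ)/ma-def2-SVP (with p functions on hydrogen), 5.3 eV.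

Now the saddle point itself, which has a single imaginary frequency of 78i cm-1. How far apart are the two reacting atoms there? The optimised structure has an N3-C5 distance of 2.64 Å at the transition state. The forecast of 2.02 Å for N3-C5 was 0.62 Å too short. The path ends with an N3-C5 distance of 1.53 Å at the product end of the path.

How far have the bonds come at the saddle point? For this question, the bond orders are of Wiberg's kind, in the IAO basis and the charges are IAO charges, at B3LYP-D3(BJ)/ma-def2-SVP (with p functions on hydrogen). The computed structure there has N3-C5 with a bond order of 0.09 at the transition state and C5-O6 with a bond order of 1.91. N3-C5 has covered 11% of the way to its product bond order. What about charge passing between the partners? Partner A has given up 0.08 e of charge at the transition state, and partner B has taken up 0.08 e of charge at the transition state. On the atoms themselves, the calculation sets N3 with a charge of -0.47 e at the reactant end of the path beside N3 with a charge of -0.41 e at the transition state. For the carbon it sets C5 with a charge of 0.41 e at the reactant end of the path beside C5 with a charge of 0.39 e at the transition state. As for the place of the saddle point on the path, the blind forecast that the transition state would be early holds: the transition state is early.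

What does it cost the two molecules to take up that shape? The electronic distortion energy of partner B at B3LYP-D3(BJ)/ma-def2-SVP (with p functions on hydrogen) in a conductor-like polarizable continuum model of tetrahydrofuran, 3.1 kcal/mol, is larger than that of partner A, 0.1 kcal/mol. Against that cost stands an electronic interaction energy of -5.5 kcal/mol between the two distorted partners at the transition state at B3LYP-D3(BJ)/ma-def2-SVP (with p functions on hydrogen) in a conductor-like polarizable continuum model of tetrahydrofuran.

Now you can ask about the energies of the step as a whole. Across the full reaction the calculation reports a -11.1 kcal/mol reaction energy in electronic energy between the separate, relaxed molecules of the two sides at ωB97M-V/def2-TZVP//B3LYP-D3(BJ)/ma-def2-SVP (with p functions on hydrogen) in a conductor-like polarizable continuum model of tetrahydrofuran. And how high is the saddle point? Counted one way, the calculation gives a barrier of 1.8 kcal/mol in electronic energy above the complex of the two partners at ωB97M-V/def2-TZVP//B3LYP-D3(BJ)/ma-def2-SVP (with p functions on hydrogen) in a conductor-like polarizable continuum model of tetrahydrofuran. Counted the other way, it gives a barrier of -1.5 kcal/mol in electronic energy above the separated molecules at ωB97M-V/def2-TZVP//B3LYP-D3(BJ)/ma-def2-SVP (with p functions on hydrogen) in a conductor-like polarizable continuum model of tetrahydrofuran. The blind forecast of 7.5 kcal/mol for the barrier in electronic energy above the separated molecules at ωB97M-V/def2-TZVP//B3LYP-D3(BJ)/ma-def2-SVP (with p functions on hydrogen) in a conductor-like polarizable continuum model of tetrahydrofuran was 9.0 kcal/mol too high.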